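On the left of `FC(F)(F)[C:8]#[N+:1][O-:7].COC[C:9](C(F)F)=[O:3]>>COC[C@@:9]1(C(F)F)[O:7][N:1]=[C:8](C(F)(F)F)[O:3]1`, a trifluoromethyl group sits directly on C8 of the nitrile oxide `[O-:7][N+:1]#[C:8]C(F)(F)F`, while a difluoromethyl group and a methoxymethyl group sit directly on the carbonyl carbon C9 of the ketone `COC[C:9](=[O:3])C(F)F`. As drawn, from left to right, this step is a 1,3-dipolar cycloaddition of a nitrile oxide to a carbonyl group. The nitrile oxide is a chain of three heavy atoms: C8 is triply bonded to N1, and N1 carries a single bond to O7. N1 bears the formal positive charge and O7 the formal negative charge. The trifluoromethyl group is the one substituent on C8, and O7 has no substituent beyond N1. The ketone contributes the double bond between C9 and O3, and O3 carries nothing else. The methoxymethyl group is bonded to C9 through its methylene carbon, which carries the methoxy oxygen. The difluoromethyl group is bonded to C9 through a carbon that holds two fluorines and one hydrogen. C8 and O7 are the two ends of the three-atom chain, and C9 and O3 are the two atoms of the carbonyl group. Two new bonds form: C8-O3 joins the carbon end of the chain to the carbonyl oxygen, and O7-C9 joins its oxygen end to the carbonyl carbon. O3-C9 drops to a single bond, and C8-N1 drops to a double bond. The product `COC[C@@:9]1(C(F)F)[O:7][N:1]=[C:8](C(F)(F)F)[O:3]1` holds a new five-membered ring with no formal charges, and C9 is now a stereocentre bearing O3, O7 and the two carbon groups. Both barriers are electronic energies in the gas phase, counted from the separated molecules, on geometries from B3LYP-D3(BJ)/def2-SVP. At B3LYP-D3(BJ)/def2-SVP this step's barrier is 8.6 kcal/mol, at ωB97M-V/def2-TZVP 11.7 kcal/mol: a move by +3.1 kcal/mol. Over 42 steps of the class, computed alike, that change has a median of +2.0 kcal/mol; its middle eight tenths run from +1.5 kcal/mol to +2.7 kcal/mol: this step lies over the upper end of that span. The barrier at B3LYP-D3(BJ)/def2-SVP with the class's median added came within 0.7 kcal/mol of the barrier at ωB97M-V/def2-TZVP in eight of ten or more of these steps: allow for as much on a next step of the class. This step's own sum, 10.6 kcal/mol, misses its barrier at ωB97M-V/def2-TZVP by 1.1 kcal/mol: more than the allowance; with nothing added the two barriers lie 3.1 kcal/mol apart; this step is itself among the 42 steps counted.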